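`COc1cccc(/[N:1]=[C:9](\C)[O:4][C:2](C)=O)c1`

The reactant has a benzene ring on N1, and that ring bears a methoxy group meta to N1. N1 is joined by a double bond to C9, and C9 carries a methyl group and O4. O4 in turn carries C2, the carbonyl carbon of an acetyl group, so O4 stands between C9 and C2 with two single bonds. As drawn, the benzene ring on N1 and the methyl group on C9 are cis across the double bond, and O4 is trans to that ring. The reaction as drawn is `COc1cccc(/[N:1]=[C:9](\C)[O:4][C:2](C)=O)c1>>COc1cccc([N:1]([C:9](C)=[O:4])[C:2](C)=O)c1`. The step drawn here, read from left to right, is a Mumm rearrangement.

Reactant and product are neutral isomers: no atom enters or leaves, and the step involves one molecule with no partner. The acetyl group passes from O4 to N1, keeping its methyl group and its carbonyl oxygen on C2. The new bond N1-C2 forms, and O4-C2 breaks. In the same step C9-O4 rises to a double bond, and C9-N1 drops to a single bond. The methyl group on C9 stays in place, and the benzene ring stays on N1, with its methoxy group drawn alike on both sides. New in the product is a nitrogen with three single bonds to carbon: N1 now bears the benzene ring, C2 and C9. C9 is now the carbonyl carbon of a second acetyl group, with O4 as its carbonyl oxygen.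

Gas phase, electronic energies, barriers from the reactant at its lowest located minimum; the geometries come from B3LYP-D3(BJ)/def2-SVP. This step's barrier reads 17.7 kcal/mol at B3LYP-D3(BJ)/def2-SVP and 17.9 kcal/mol at B3LYP-D3(BJ)/def2-TZVP, a move by +0.2 kcal/mol. Among the 39 steps of its class computed alike the median move is 0.0 kcal/mol; between -0.5 kcal/mol and +0.5 kcal/mol lie eight of ten: this step lies inside that span. Between B3LYP-D3(BJ)/def2-SVP and B3LYP-D3(BJ)/def2-TZVP the class's median move is small, 0.0 kcal/mol: on a next step of this class computed alike it is the allowance that counts: 0.5 kcal/mol around the barrier at B3LYP-D3(BJ)/def2-SVP with the median added, as in eight of ten or more of these steps. For this step the sum is 17.7 kcal/mol and the barrier at B3LYP-D3(BJ)/def2-TZVP 17.9 kcal/mol: 0.2 kcal/mol apart, within the allowance.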